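A: The step is `COC(=O)[C:1]1=[C:5](F)[O:2][C:4](=[O:9])[C:6]1=[O:7]>>COC(=O)[C:1]([C:5](F)=[O:2])=[C:6]=[O:7].[C-:4]#[O+:9]`. Two bonds break, O2-C4 and C4-C6, and C4 leaves with O9 as carbon monoxide. O2-C5 rises to a double bond, C6-C1 rises to a double bond, C4-O9 rises to a triple bond, and C1-C5 drops to a single bond.

B: The reactant is a five-membered ring, and one ring atom departs with its oxygen. What do we call the step?

A: The step drawn here, read from left to right, is a loss of carbon monoxide from a furan-2,3-dione to an alpha-oxoketene.

B: Then the open questions. How high is the saddle point above the reactant? And does that height stay one number when the kind of energy or the starting point of the count changes?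

A: We need a convention for that. The level is ωB97M-V/def2-TZVP//B3LYP-D3(BJ)/def2-SVP in the gas phase and the energies are given in electronic energy, unless something else is named; a barrier is counted from the reactant at its lowest located minimum. On that footing the calculation finds a barrier in electronic energy above the reactant at its lowest located minimum at ωB97M-V/def2-TZVP//B3LYP-D3(BJ)/def2-SVP in the gas phase that comes to 15.3 kcal/mol.

B: That is the bare electronic energy. Bring in the zero-point energy.

A: With it, the saddle point lies at a barrier in electronic energy with zero-point energy above the reactant at its lowest located minimum at ωB97M-V/def2-TZVP//B3LYP-D3(BJ)/def2-SVP in the gas phase that comes to 12.8 kcal/mol. Going from electronic energy to electronic energy with zero-point energy at B3LYP-D3(BJ)/def2-SVP in the gas phase lowers the barrier, counted from the reactant at its lowest located minimum, by 2.5 kcal/mol.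

B: And the next term?

A: Enthalpy brings a barrier in enthalpy above the reactant at its lowest located minimum at ωB97M-V/def2-TZVP//B3LYP-D3(BJ)/def2-SVP in the gas phase that comes to 13.4 kcal/mol.

B: And free energy, with every vibration treated as harmonic?

A: The harmonic treatment gives a barrier in free energy (harmonic, 1 atm) above the reactant at its lowest located minimum at ωB97M-V/def2-TZVP//B3LYP-D3(BJ)/def2-SVP in the gas phase that comes to 11.7 kcal/mol. Going from electronic energy to free energy (harmonic, 1 atm) at B3LYP-D3(BJ)/def2-SVP in the gas phase lowers the barrier, counted from the reactant at its lowest located minimum, by 3.6 kcal/mol.

B: What does the treatment of low modes after Grimme do?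

A: It places each vibration's entropy between that of a harmonic oscillator and that of a free rotor, the softer vibrations sitting closer to the rotor, while zero-point energy and enthalpy stay harmonic. For this step it yields a barrier in free energy (low modes after Grimme, 1 atm) above the reactant at its lowest located minimum at ωB97M-V/def2-TZVP//B3LYP-D3(BJ)/def2-SVP in the gas phase that comes to 12.0 kcal/mol.

B: Now the standard state.

A: At the other standard state, the harmonic treatment shows a barrier in free energy (harmonic, 1 M) above the reactant at its lowest located minimum at ωB97M-V/def2-TZVP//B3LYP-D3(BJ)/def2-SVP in the gas phase that comes to 11.7 kcal/mol. The Grimme treatment there shows a barrier in free energy (low modes after Grimme, 1 M) above the reactant at its lowest located minimum at ωB97M-V/def2-TZVP//B3LYP-D3(BJ)/def2-SVP in the gas phase that comes to 12.0 kcal/mol.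

B: All of these count from the reactant at its lowest located minimum. Is there another starting point?

A: The minimum at the reactant end of the path is a starting point of its own, and from it the calculation reports a barrier in electronic energy above the minimum at the reactant end of the path at ωB97M-V/def2-TZVP//B3LYP-D3(BJ)/def2-SVP in the gas phase that comes to 15.3 kcal/mol.

B: Where does the step lead?

A: The path shows a 1.8 kcal/mol reaction energy in electronic energy between the minima at the two ends of the path at B3LYP-D3(BJ)/def2-SVP in the gas phase.

B: The step has a -4.1 kcal/mol reaction energy in electronic energy between the minima at the two ends of the path at ωB97M-V/def2-TZVP//B3LYP-D3(BJ)/def2-SVP in the gas phase.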